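`CC(C)/[CH:1]=[S+:4]/[O-:7].C/[CH:9]=[CH:2]/OC(F)(F)F>>CC(C)[C@H:1]1[S:4][O:7][C@@H:2](OC(F)(F)F)[C@@H:9]1C`

`CC(C)/[CH:1]=[S+:4]/[O-:7].C/[CH:9]=[CH:2]/C(F)(F)F>>CC(C)[C@@H:1]1[S:4][O:7][C@H:2](C(F)(F)F)[C@H:9]1C`

The two reactions drawn here belong to one class: read from left to right, each is a 1,3-dipolar cycloaddition of a sulfine (a thiocarbonyl oxide) to an alkene.

The two drawings differ in one group on C2: the trifluoromethoxy member carries a trifluoromethoxy group there, joined through its oxygen, and the trifluoromethyl member carries a trifluoromethyl group, joined through its carbon. Everything else is common to both. The sulfine has an isopropyl group on C1; C1 is double-bonded to S4, which bears a formal positive charge, and S4 is singly bonded to O7, which bears a formal negative charge. The alkene has a double bond between C9 and C2, and the methyl group on C9 is drawn trans to the varied group. In both reactions two bonds form: C1-C9 forms between one end of the sulfine and the methyl-bearing carbon, and O7-C2 forms between the other end and the carbon that holds the varied group. C1-S4 drops to a single bond, and C9-C2 drops to a single bond. The varied group therefore stands directly on an atom of a new bond. Each product is a neutral, saturated five-membered ring of C1, S4, O7, C2 and C9, and it keeps all three substituents.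

Two barriers that lie 1.0 kcal/mol or less apart count as too close to call; electronic energy and the gas phase apply to every barrier here; a barrier means, for both members, the height above the separated molecules; both levels use one set of geometries, optimised at B3LYP-D3(BJ)/def2-SVP.

At B3LYP-D3(BJ)/def2-SVP the barrier is 7.6 kcal/mol for the trifluoromethoxy member and 10.5 kcal/mol for the trifluoromethyl member; between the two lies a gap of 2.9 kcal/mol, the trifluoromethoxy member being the lower.

At B3LYP-D3(BJ)/def2-TZVP, the trifluoromethoxy member has a barrier of 17.4 kcal/mol and the trifluoromethyl member one of 20.8 kcal/mol: the two lie 3.4 kcal/mol apart, and the trifluoromethoxy member has the lower barrier.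

Between B3LYP-D3(BJ)/def2-SVP and B3LYP-D3(BJ)/def2-TZVP the two barriers move by +9.8 kcal/mol (the trifluoromethoxy member) and +10.3 kcal/mol (the trifluoromethyl member): the gap (the trifluoromethyl member's barrier less the trifluoromethoxy member's) goes from +2.9 kcal/mol to +3.4 kcal/mol and so moves by 0.5 kcal/mol.

For the 436 pairs counted in this class, which 356 reactions make up, the median size of a barrier's move is 9.1 kcal/mol, that of a gap's move 0.9 kcal/mol; 1.5 kcal/mol or less is the move of eight gaps in ten; 297 of the pairs have a gap that is called at B3LYP-D3(BJ)/def2-SVP: at B3LYP-D3(BJ)/def2-TZVP the order is kept in 243 of these, turned round in none and too close to call in 54; this pair is among those counted.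

Where a further pair of the class comes in, the estimate of the gap at B3LYP-D3(BJ)/def2-TZVP is the gap at B3LYP-D3(BJ)/def2-SVP, to within 1.5 kcal/mol in eight cases of ten; a single barrier is another matter: its median move, 9.1 kcal/mol, is at least twice the gap's, 0.9 kcal/mol; these numbers are on the change of level alone, not on how true either level is.

This pair's gap moves by 0.5 kcal/mol, within the allowance of 1.5 kcal/mol; the trifluoromethoxy member has the lower barrier at B3LYP-D3(BJ)/def2-SVP and at B3LYP-D3(BJ)/def2-TZVP alike: the order holds.

How often such an estimate holds was counted on some computed cases of the class; for further cases it may hold less often.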